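Two bonds have to be made in `C[C:7]1=[N+:1]([O-:8])CCC1.C[C:3](C(F)(F)F)=[CH2:2]>>C[C@:7]12CCC[N:1]1[O:8][CH2:2][C@@:3]2(C)C(F)(F)F`: C7-C3 and O8-C2. C7-N1 drops to a single bond, and so does C3-C2.

The step drawn here, read from left to right, is a 1,3-dipolar cycloaddition of a nitrone to an alkene.

Take nothing here on trust and read the atoms one at a time. The ring of `C[C:7]1=[N+:1]([O-:8])CCC1` has five members, three of them methylene groups. C7 carries a methyl group and is double-bonded to N1. N1 bears the formal positive charge, and O8, attached to N1, bears the formal negative charge. In `[CH2:2]=[C:3](C)C(F)(F)F`, C3 carries a methyl group and a trifluoromethyl group, and C2 is a methylene end, double-bonded to C3. So C7 is to meet the substituted carbon C3, and O8 is to meet the methylene end C2. In `C[C@:7]12CCC[N:1]1[O:8][CH2:2][C@@:3]2(C)C(F)(F)F`, C3 is bonded to four carbons, C7 to three carbons and N1, and O8 sits between N1 and C2. The methyl group and the trifluoromethyl group both stay on C3. C7 and C3 are each drawn as stereocentres. The transition state treated here is the exo one. Endo and exo go by the alkene's methyl group here, and not by its trifluoromethyl group.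

The drawings give a start and a finish. Any claim about the path between them needs a number behind it, and each number here belongs to the calculation. A sceptic wants the terms of the count in the open: the level is B3LYP-D3(BJ)/def2-SVP in the gas phase, the energies are given in electronic energy and a barrier is counted from the complex of the two partners, unless something else is named. Bond orders are Wiberg bond orders in the IAO basis.

How far is C7 from C3, and O8 from C2, at a point near the start of the stretch in which the bonds change? At 3% of the stretch of the path in which the bonds change, the electronic energy at B3LYP-D3(BJ)/def2-SVP in the gas phase is 6.2 kcal/mol above the complex of the two partners, with C7-C3 at 2.95 Å (bond order 0.04), O8-C2 at 2.46 Å (0.08).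

Keep C7, C3, O8 and C2 in view. Where on that stretch does the transition state lie? The transition state is reached at 56% of the stretch of the path in which the bonds change. The path has a single stage.

How high is this saddle point? The climb comes out as a 20.2 kcal/mol barrier in electronic energy above the complex of the two partners at B3LYP-D3(BJ)/def2-SVP in the gas phase. Right beside it stands a 22.5 kcal/mol barrier in electronic energy above the complex of the two partners at ωB97M-V/def2-TZVP//B3LYP-D3(BJ)/def2-SVP in the gas phase.

How far have the forming bonds come at the transition state? Early or late is judged here by the bond orders: on average the two forming bonds have come 46% of their way at the transition state (early under 40%, late over 60%), which makes it central; the place on the way, in per cent of the stretch, is a second measure.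

Back to the same four atoms. What separates C7 from C3, and O8 from C2, towards the close of the stretch? At 98% of the stretch of the path in which the bonds change, the electronic energy at B3LYP-D3(BJ)/def2-SVP in the gas phase is 0.1 kcal/mol above the complex of the two partners, with C7-C3 at 1.78 Å (bond order 0.84), O8-C2 at 1.45 Å (0.93).

From the point at 98% of that stretch the energy has 8.2 kcal/mol yet to fall to the minimum at the product end of the path. The calculation finds a reaction energy of -8.1 kcal/mol in electronic energy between the minima at the two ends of the path at B3LYP-D3(BJ)/def2-SVP in the gas phase.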